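Which bonds have to be made and broken in `CC[C:1](=O)[O:7]/[C:2](C)=[N:3]/C(F)F>>CC[C:1](=O)[N:3](C(F)F)[C:2](C)=[O:7]`?

The step drawn here, read from left to right, is a Mumm rearrangement. N3-C1 has to form and O7-C1 has to break. The reactant is an open-chain isoimide. C1 is the carbonyl carbon of a propanoyl group, carrying an ethyl group and a doubly bonded oxygen, and its single bond to O7 links that group to C2. C2 bears a methyl group as well as O7, and it is doubly bonded to N3. In the reactant, N3 has two neighbours: C2 and a difluoromethyl carbon, which bears one hydrogen and two fluorines. O7 and N3 are both bonded to C2, so C1 passes from one neighbour of C2 to the other. C2-O7 rises to a double bond, and C2-N3 drops to a single bond. The product is an imide, with three carbon neighbours on N3: the propanoyl carbon C1, the acetyl carbon C2, whose carbonyl oxygen is O7, and the difluoromethyl carbon.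

Barriers are told in electronic energy, at B3LYP-D3(BJ)/def2-SVP; no structure was relaxed in a solvent model: each such model acts on the gas-phase geometries as they are; as its zero a barrier has the reactant at its lowest located minimum. From a conductor-like polarizable continuum model of acetonitrile to the SMD (solvation model based on density) continuum model of acetonitrile this step's barrier goes from 15.4 kcal/mol to 15.0 kcal/mol: the change of model shifts the barrier by -0.4 kcal/mol. Across the 155 steps counted in this class, a median shift of -0.5 kcal/mol is found, and a span of -0.8 kcal/mol to -0.3 kcal/mol for eight of ten; this step, itself counted, lies within that span. Turning to a further step of this class, to get the barrier in the SMD model of acetonitrile, take 0.5 kcal/mol off the one in the conductor-like model of acetonitrile, the margin being 0.3 kcal/mol (so far does the span reach from its median); that margin is on the change of model alone; at 0.3 kcal/mol the margin is over half of the median's 0.5 kcal/mol: the rule says which way the barrier shifts rather than how far. Worked through for this step, 15.4 kcal/mol less 0.5 kcal/mol equals 14.9 kcal/mol; computed in the SMD model of acetonitrile, the barrier is 15.0 kcal/mol; the two lie 0.1 kcal/mol apart, inside the margin; had nothing been taken off, 0.4 kcal/mol would lie between the two.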